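`Cl[C:6]#[N+:3][O-:9].O=[N+]([O-])/[CH:2]=[CH:8]/C1CC1>>O=[N+]([O-])[C@@H:2]1[O:9][N:3]=[C:6](Cl)[C@H:8]1C1CC1`

`Cl[C:6]#[N+:3][O-:9].CC/[CH:8]=[CH:2]/[N+](=O)[O-]>>CC[C@@H:8]1[C:6](Cl)=[N:3][O:9][C@H:2]1[N+](=O)[O-]`

One class holds both reactions shown: taken from left to right as drawn, either one is a 1,3-dipolar cycloaddition of a nitrile oxide to an alkene.

The single change between the two structures is the group on C8: a cyclopropyl ring in the cyclopropyl member, an ethyl group in the ethyl member. The left-hand side of each reaction holds two separate molecules. One is common to both members: a nitrile oxide with chlorine on C6, in which C6 is triply bonded to N3, N3 carries a formal positive charge, and O9, bonded to N3, carries a formal negative charge. The other is an alkene with the double bond C8-C2, a nitro group on C2 and the varied group on C8. The right-hand side of each reaction is one molecule with a ring of five atoms, running O9, N3, C6, C8, C2 and back to O9. Two new bonds stand there in both members: C6-C8 forms and O9-C2 forms. C8-C2 drops to a single bond, and C6-N3 is a double bond on the right-hand side. The formal charges on N3 and O9 are gone. The varied group sits on C8 on both sides, directly on an atom whose bonds change; on the right-hand side that atom is a ring carbon bonded to C6 and C2.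

Which member has the lower, that is the more negative, reaction energy is said only for differences above 1.0 kcal/mol; for both members the reaction energy is taken between the separate, relaxed molecules of the two sides, right-hand side less left-hand side; the four reaction energies are electronic energies, computed for the gas phase; the four numbers rest on the structures optimised at B3LYP-D3(BJ)/def2-SVP. The reaction energies at B3LYP/def2-SVP are -42.7 kcal/mol (the cyclopropyl member) and -44.6 kcal/mol (the ethyl member); the two differ by 1.9 kcal/mol, with the ethyl member the lower. At B3LYP-D3(BJ)/def2-SVP the cyclopropyl member shows a reaction energy of -50.1 kcal/mol, the ethyl member one of -52.1 kcal/mol; the difference comes to 2.0 kcal/mol, and the lower value belongs to the ethyl member. On paper, the ethyl member's reaction forwards and the cyclopropyl member's backwards add up to an exchange, whose energy is the ethyl member's reaction energy less the cyclopropyl member's. The step from B3LYP/def2-SVP to B3LYP-D3(BJ)/def2-SVP changes the reaction energy of the cyclopropyl member by -7.4 kcal/mol and that of the ethyl member by -7.5 kcal/mol; that takes the difference from -1.9 kcal/mol to -2.0 kcal/mol: a change of 0.1 kcal/mol. For 865 pairs from 961 reactions of the class, signs aside, the median is 7.4 kcal/mol for a reaction energy's shift and 0.6 kcal/mol for a difference's change, and 1.3 kcal/mol bounds the change in eight pairs out of ten; a lower member can be named at B3LYP/def2-SVP in 597 pairs: at B3LYP-D3(BJ)/def2-SVP the same member is lower in 528, the other in 8, and the call is too close in 61; this pair was itself counted. For one more pair from the class, carry the difference at B3LYP/def2-SVP over unchanged; eight times out of ten the difference at B3LYP-D3(BJ)/def2-SVP lies within 1.3 kcal/mol of that; in 528 of the 597 ranked pairs the lower member stays the same; for a single reaction energy the median shift is 7.4 kcal/mol, two times the difference's 0.6 kcal/mol or more; what is measured is the change of level, not the error of either level. This pair: a change of 0.1 kcal/mol in the difference, within the 1.3 kcal/mol that covers eight pairs in ten; at B3LYP/def2-SVP as at B3LYP-D3(BJ)/def2-SVP, the lower reaction energy belongs to the ethyl member.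

How often such an estimate holds was counted on some computed cases of the class; for further cases it may hold less often.

B3LYP-D3(BJ)/def2-SVP puts the reaction energies too high: on the same geometries ωB97M-V/def2-TZVP gives -58.3 kcal/mol for the cyclopropyl member and -59.8 kcal/mol for the ethyl member.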